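Methyl, ethyl and a methylene end stand at the reacting atoms of `C[N:9]=[N+:7]=[N-:6].CC[C:8](C)=[CH2:4]>>CC[C@:8]1(C)[N:6]=[N:7][N:9](C)[CH2:4]1`.

The step drawn here, read from left to right, is a 1,3-dipolar cycloaddition of an azide to an alkene.

What are the two molecules on the left? The azide is methyl azide: N9 bears the methyl group, N7 the formal positive charge and N6 the formal negative charge. In the alkene, the methylene carbon C4 is doubly bonded to C8, and C8 bears a methyl group and an ethyl group.

What stands on the right? One uncharged molecule, with a five-membered ring of C8, N6, N7, N9 and C4 and a double bond between N6 and N7. C8 is a stereocentre, drawn as one enantiomer.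

Which bonds differ between the two sides? N9-C4 and N6-C8 are new, and no bond is gone. C4-C8 drops to a single bond. N9-N7 drops to a single bond.

By reaction energy is meant the difference between the separate, relaxed molecules of the two sides; both levels are run on one set of geometries, from B3LYP-D3(BJ)/def2-SVP; the comparison is of electronic energies in the gas phase.

At M06-2X/def2-TZVP this step's reaction energy is -29.5 kcal/mol; at ωB97M-V/def2-TZVP it is -32.8 kcal/mol; the shift is -3.3 kcal/mol.

In this class, with 636 steps counted, shifts run from -4.0 kcal/mol to -2.8 kcal/mol in eight cases of ten, with a median of -3.4 kcal/mol; among those counted, this step lies inside that span.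

With a further step of this class in hand, the estimate of the reaction energy at ωB97M-V/def2-TZVP is the value at M06-2X/def2-TZVP less 3.4 kcal/mol, allowing 0.6 kcal/mol (how far that span reaches from its median); it is the shift's spread that the margin measures: how near either level comes to the true value is another matter.

For this step the rule yields -29.5 kcal/mol less 3.4 kcal/mol, that is -32.9 kcal/mol; the calculation at ωB97M-V/def2-TZVP has -32.8 kcal/mol, a gap of 0.1 kcal/mol, inside the margin.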